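The forecaster thought first of a dipole meeting a double bond held inside a three-membered ring. Let us put the structures on the board before we go on with that. Partner A is `COc1ccc([N:7]=[N+:9]=[N-:3])cc1`, which bears N3, N7 and N9, and partner B is `C[C:8]1=[CH:2]C1`, which bears C2 and C8. In the azide, N7 carries the methoxyphenyl ring, N9 is the middle nitrogen and N3 is the terminal one. In the small ring, C8 carries the methyl group and C2 carries a hydrogen. The labelled reaction is `COc1ccc([N:7]=[N+:9]=[N-:3])cc1.C[C:8]1=[CH:2]C1>>COc1ccc([N:7]2[N:9]=[N:3][C@:8]3(C)C[C@H:2]23)cc1`. Two new bonds are drawn in the product: N7-C2 forms and N3-C8 forms. What we get is a five-membered triazoline ring that shares the edge between C2 and C8 with the cyclopropane, `COc1ccc(N2N=N[C@]3(C)C[C@H]23)cc1`.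

Now the forecaster's reasoning, briefly. The forecaster reasoned that the double bond in the small ring would release stored energy as its carbons pyramidalize, so that the addition should be strongly downhill. It reasoned that the barrier should therefore lie below that of an ordinary alkene. The methoxy group was thought to give the azide no real help with this alkene. For the geometry, the forecaster expected two forming bonds of close but unequal length. It reasoned that N3 would approach the methyl-bearing carbon, so that this bond should be the longer one. The bond from N7 to the unsubstituted carbon was expected to be the shorter one. From a low barrier and a strongly downhill reaction, the forecaster inferred that the transition state should come early.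

We turn to the calculation, and we begin with geometry, as we would at the board. At the saddle point the reacting atoms N7, N9, N3, C8 and C2 make a ring of five atoms, and the path runs in one stage. On the side of the aryl-bearing nitrogen, the optimised structure has N7-C2 at 2.25 Å at the transition state. The forecast of 2.18 Å for N7-C2 came out 0.07 Å too short, which counts as a hit. For scale, the same contact ends as N7-C2 at 1.43 Å at the product end of the path. On the methyl side we read N3-C8 at 2.24 Å at the transition state. For that distance, the forecast of 2.28 Å for N3-C8 came out 0.04 Å too long, which counts as a hit. This bond finishes as N3-C8 at 1.45 Å at the product end of the path.

How far has the bonding come at that point? A word on definitions: the charges are IAO charges and the bond orders are of Wiberg's kind, in the IAO basis, at B3LYP-D3(BJ)/def2-SVP. The two new contacts show a bond order of 0.24 for N7-C2 at the transition state and a bond order of 0.26 for N3-C8. Inside the azide we find a bond order of 1.42 for N7-N9 and a bond order of 2.14 for N9-N3, and the ring's double bond shows a bond order of 1.59 for C2-C8. Measured as progress, on average the two forming bonds stand at 25% of their change in bond order. On where the saddle point sits along the way: the blind forecast that the transition state would be early holds: the transition state is early.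

How much charge passes between the two molecules? In the calculation partner A has taken up 0.03 e of charge at the transition state.

Now we need energies, and a convention for them: unless something else is named, an energy here is an enthalpy at ωB97M-V/def2-TZVP on geometries from B3LYP-D3(BJ)/def2-SVP in the gas phase, and a barrier is counted from the separated molecules. What does it cost to bring each molecule into shape? We can split the climb into parts, and the 15.9 kcal/mol of electronic energy to distort partner A, the 6.3 kcal/mol of electronic energy to distort partner B and the electronic interaction energy of -11.8 kcal/mol between them add up to the barrier of 10.4 kcal/mol in electronic energy above the separated molecules at B3LYP-D3(BJ)/def2-SVP in the gas phase. Between the two costs, the electronic distortion energy of partner B at B3LYP-D3(BJ)/def2-SVP in the gas phase, 6.3 kcal/mol, is smaller than that of partner A, 15.9 kcal/mol. At the far end of the path stands a -52.1 kcal/mol reaction energy in enthalpy between the separate, relaxed molecules of the two sides at ωB97M-V/def2-TZVP//B3LYP-D3(BJ)/def2-SVP in the gas phase. That leaves the height of the saddle point itself, for which the calculation gives a 16.1 kcal/mol barrier in enthalpy above the separated molecules at ωB97M-V/def2-TZVP//B3LYP-D3(BJ)/def2-SVP in the gas phase. The blind forecast of 13.0 kcal/mol for the barrier in enthalpy above the separated molecules at ωB97M-V/def2-TZVP//B3LYP-D3(BJ)/def2-SVP in the gas phase came out 3.1 kcal/mol too low.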